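What can be read off the structures with certainty, before any calculation? In `FC(F)(F)[C:2]#[N+:5][O-:6]`, the carbon end C2 carries the trifluoromethyl group, the oxygen end is O6, and N5 stands between them. In `COC(=O)[C:4](Cl)=[CH2:9]`, C4 carries a chlorine and the ester group, while C9 is a bare methylene. C4 is thus the substituted carbon, and it is the atom that names the two paths.

Two new bonds have to form, and the ends can pair in two ways. On the substituted carbon at carbon path, C2-C4 and O6-C9 form: `FC(F)(F)[C:2]#[N+:5][O-:6].COC(=O)[C:4](Cl)=[CH2:9]>>COC(=O)[C@:4]1(Cl)[C:2](C(F)(F)F)=[N:5][O:6][CH2:9]1`. On the substituted carbon at oxygen path, C2-C9 and O6-C4 form: `FC(F)(F)[C:2]#[N+:5][O-:6].COC(=O)[C:4](Cl)=[CH2:9]>>COC(=O)[C@:4]1(Cl)[O:6][N:5]=[C:2](C(F)(F)F)[CH2:9]1`. In both, C4-C9 drops to a single bond and C2-N5 drops from a triple to a double bond. The sheer count of atoms gives no distinction either, for the reacting atoms form a ring of five atoms at each transition state, with the ester carbonyl group s-cis to C4-C9 in both.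

Which end should meet which? The drawings allow an expectation and nothing firmer. The forecaster reasoned that the trifluoromethyl group on C2 would press on the chlorine and the ester group if C2 came onto C4. It thought that the small O6 would approach C4 with much less trouble, and that C2 would reach the open methylene C9 freely. The forecaster argued that the chlorine and the ester group would polarize the alkene, and that C9 would then be the readier carbon to bond to C2. The forecaster expected that the substituted carbon at oxygen path would have the lower barrier, and it guessed a definite size for that gap.

Before any energy can be read, its terms have to be fixed: unless something else is named, an energy here is an electronic energy at ωB97M-V/def2-TZVP on geometries from B3LYP-D3(BJ)/def2-SVP in the gas phase, and a barrier is counted from the separated molecules. On the two barriers themselves, the blind forecast that the substituted carbon at oxygen path would have the lower barrier holds: the barrier in electronic energy above the separated molecules at ωB97M-V/def2-TZVP//B3LYP-D3(BJ)/def2-SVP in the gas phase on the substituted carbon at oxygen path, 9.9 kcal/mol, is lower than that on the substituted carbon at carbon path, 13.1 kcal/mol. As to the size of the gap, the blind forecast of 2.5 kcal/mol for the gap by which the substituted carbon at oxygen path would lie below the other, both barriers taken in electronic energy above the separated molecules at ωB97M-V/def2-TZVP//B3LYP-D3(BJ)/def2-SVP in the gas phase, came out 0.7 kcal/mol too small, which counts as a hit.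

Two barrier heights still leave open what the two saddle points look like. What has to be known is where each new bond stands there, in distance and in bond order. By bond order is meant the Wiberg bond order in the IAO basis, at B3LYP-D3(BJ)/def2-SVP.

Take the pairing of C2 with C4 and ask for the geometry. The optimised structure has lengths of 2.24 Å for C2-C4 and 2.21 Å for O6-C9 at the transition state of the substituted carbon at carbon path. Distances between different atom pairs are hard to compare directly, so how much of each bond's change has been made? C2-C4 has made 29% of its change in bond order, and O6-C9 has made 30% of its change in bond order. Does either bond run ahead of its partner here? O6-C9 and C2-C4 are about equally far along at the transition state of the substituted carbon at carbon path.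

The rival pairing has to face the same two questions. Its optimised structure has lengths of 2.13 Å for C2-C9 and 2.61 Å for O6-C4 at the transition state of the substituted carbon at oxygen path. And the bond orders? C2-C9 has made 32% of its change in bond order, and O6-C4 has made 14% of its change in bond order. Once again the two bonds need comparing: C2-C9 is further along than O6-C4 at the transition state of the substituted carbon at oxygen path.

Where do these saddle points stand along their paths? The transition state is early in both paths.

With both structures described, what may be stated about the pair? The substituted carbon at oxygen path is favoured over the substituted carbon at carbon path, of the paths computed, and the barrier in electronic energy above the separated molecules at ωB97M-V/def2-TZVP//B3LYP-D3(BJ)/def2-SVP in the gas phase of the substituted carbon at oxygen path lies 3.2 kcal/mol below that of the substituted carbon at carbon path.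

A careful reader will ask how much of this rests on one method. Those two transition states can also be counted at the level that gave their geometries: the barrier in electronic energy above the separated molecules at B3LYP-D3(BJ)/def2-SVP in the gas phase on the substituted carbon at carbon path, 8.1 kcal/mol, is higher than that on the substituted carbon at oxygen path, 4.3 kcal/mol.

One quantity is still missing, the energy between the two sides of each reaction. The reaction energy in electronic energy between the separate, relaxed molecules of the two sides at ωB97M-V/def2-TZVP//B3LYP-D3(BJ)/def2-SVP in the gas phase on the substituted carbon at carbon path, -50.1 kcal/mol, is higher than that on the substituted carbon at oxygen path, -55.2 kcal/mol.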